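What sits on the reacting atoms, read straight off the drawing: `C[C@:1]1(c2ncco2)[CH:3]=[CH:5][O:2]1>>C/[C:1](c1ncco1)=[CH:3]/[CH:5]=[O:2]`. On the left, C1 is a ring carbon with four different neighbours: O2, C3, a methyl group and an oxazole ring. The drawing gives that carbon a defined configuration. The oxazole is attached to C1 through the ring carbon that stands between its nitrogen and its oxygen, and that carbon is the one group atom right next to the reacting atoms on the heteroaromatic side. The methyl carbon is the other such neighbour. C3 and C5 each carry one hydrogen. O2 carries no group at all: it is the ring oxygen, bonded to C1 and C5. Counting the ring of the reactant: it is four-membered, made of one oxygen and three carbons, with one carbon-carbon double bond in it. The product on the right is an open chain, an unsaturated aldehyde, with the methyl group and the oxazole ring on one end of a carbon-carbon double bond and the aldehyde group on the other. The step drawn here, read from left to right, is a four-electron ring opening of a 2H-oxete.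

Now the bonds, one at a time, as notes for later. O2-C1 breaks, and that opens the ring. It is the one bond of the step that is lost outright, and nothing new joins two atoms that were apart on the left. Everything else happens along the chain of O2, C5, C3 and C1. C5-C3 drops to a single bond. C3-C1 rises to a double bond. O2-C5 rises to a double bond. No hydrogen moves: C3 and C5 keep theirs, and C5 with its hydrogen and O2 make up the aldehyde group on the right. The methyl group and the oxazole ring stay on C1, and the oxazole is drawn the same on both sides. The double bond C3-C1 of the product is drawn with a defined geometry.

Counted from the minimum at the reactant end of the path, the energies are electronic, at B3LYP-D3(BJ)/def2-SVP in the gas phase; how far a bond has come is measured by the share made of its change in Wiberg bond order from end to end of the path. This step's barrier is 19.6 kcal/mol and its reaction energy -27.3 kcal/mol. The saddle point has O2-C1 at 2.06 Å (bond order 0.42). At the saddle point the breaking bond has come 57% of its way; its class, 209 steps computed alike, has a median of 48%, with eight of ten from 45% to 57%: this step lies at the upper edge of that span, within a point of its end. Halved at the median of their reaction energies, -27.6 kcal/mol, these steps show a median of 48% at the saddle points of the more downhill half and of 50% in the other half: 2 points apart, the more downhill half the less far along, but step by step the tie is weak (a correlation of +0.23 between reaction energy and progress; under +0.50): in this class the two halves do not part clearly; this step is of the less downhill half. The 87 classes computed alike, cut in three by their median reaction energies: in the most downhill third (-107.9 kcal/mol to -31.5 kcal/mol) the classes' saddle points lie at a median of 27%, in the middle third at 39%, in the third at the uphill end (-9.5 kcal/mol to +39.7 kcal/mol) at 51%; this step's class, at -27.6 kcal/mol, is of the middle third; for related steps textbooks know this direction, the more downhill the earlier the saddle point, as the Hammond postulate. In this step's class the bonds have come within 9 points of the class's median in eight of ten or more of the steps: so much to allow for on a next step of the class.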